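Given `C[C:2](=[O:4])[C:9](c1ccncc1)=[C:1]=[O:8].C[C:6]#[CH:3]>>C[c:2]1[o:4][cH:3][c:6](C)[c:1](=[O:8])[c:9]1-c1ccncc1`, which bonds change, how high is the barrier, and what does the transition state look like?

The forecaster pictured the chain from O4 through C2 and C9 to C1 as a four-atom unit, with the alkyne supplying the other two atoms of the new ring. As drawn, from left to right, this step is a [4+2] cycloaddition of an alpha-oxoketene with an alkyne to a 4H-pyran-4-one. Partner A is `C[C:2](=[O:4])[C:9](=[C:1]=[O:8])c1ccncc1`, which bears C1, C2, O4, O8 and C9, and partner B is `[CH:3]#[C:6]C`, which bears C3 and C6. Two bonds form, O4-C3 and C1-C6. The product ring has six members, and O8 stands outside it as the carbonyl oxygen on C1. The methyl group of the alkyne stays on C6, C3 keeps its hydrogen, and the pyridyl ring stays on C9.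

The forecaster judged C1 to be strongly electrophilic and expected bonding to be most advanced there. The forecaster reasoned that the methyl group on C6 would make that carbon the more electron-rich one and steer it toward C1, but this premise is probably mistaken, as a methyl group usually makes the far carbon, here C3, the more electron-rich one. The forecaster argued that the pyridyl group on C9 would help the ketene accept density at C1. The forecaster thought O4 a weak nucleophile and expected C3 to carry little positive charge until C1-C6 was well developed. The forming C1-C6 bond should therefore be well developed at the transition state, and O4-C3 should stay much longer. The forecaster reasoned that alkynes were poorer reactants than alkenes in additions of this sort, with a stiffer geometry. The barrier should lie above that for a ketene with an enol ether and below that for an unactivated all-carbon pair. The forecaster concluded that the transition state would be central overall.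

Now to the calculation. Among the frontier orbitals, it places the HOMO of partner B at -7.3 eV at B3LYP-D3(BJ)/def2-SVP and the LUMO of partner A at -2.0 eV at B3LYP-D3(BJ)/def2-SVP. The gap from the HOMO of partner A to the LUMO of partner B at B3LYP-D3(BJ)/def2-SVP, 8.3 eV, is larger than the gap from the HOMO of partner B to the LUMO of partner A at B3LYP-D3(BJ)/def2-SVP, 5.3 eV.

Barriers are counted from the complex of the two partners; unless something else is named they are given in electronic energy, in the gas phase, at ωB97M-V/def2-TZVP//B3LYP-D3(BJ)/def2-SVP. The climb from the complex is the next question, and the calculation gives a barrier in electronic energy above the complex of the two partners at ωB97M-V/def2-TZVP//B3LYP-D3(BJ)/def2-SVP in the gas phase that comes to 29.3 kcal/mol. The blind forecast of 24.0 kcal/mol for the barrier in electronic energy above the complex of the two partners at ωB97M-V/def2-TZVP//B3LYP-D3(BJ)/def2-SVP in the gas phase was 5.3 kcal/mol too low. Next comes a reaction energy of -53.2 kcal/mol in electronic energy between the minima at the two ends of the path at ωB97M-V/def2-TZVP//B3LYP-D3(BJ)/def2-SVP in the gas phase.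

The saddle point itself has a single imaginary frequency of 441i cm-1. C1-C6 makes up 76% of the stretching of the two forming bonds in the imaginary mode. The optimised structure shows a C1-C6 distance of 2.04 Å at the transition state. The forecast of 2.05 Å for C1-C6 was 0.01 Å too long, which counts as a hit. The carbon-oxygen contact appears as an O4-C3 distance of 2.19 Å. The forecast of 2.45 Å for O4-C3 was 0.26 Å too long.

By bond order is meant the Wiberg bond order in the IAO basis, by charge the IAO charge, at B3LYP-D3(BJ)/def2-SVP. For the two new bonds, the bond order of C1-C6 at the transition state, 0.36, is larger than that of O4-C3, 0.19. Within partner A, the structure carries a bond order of 1.19 for C2-C9 at the transition state, a bond order of 1.61 for O4-C2 and a bond order of 1.35 for C9-C1. Partner B shows a bond order of 2.43 for C3-C6. Electron density has moved between the two molecules at this point: partner B has given up 0.18 e of charge at the transition state, and partner A has taken up 0.18 e of charge at the transition state. Measured against the whole path, C1-C6 stands at 34% of its change in bond order at the transition state, and O4-C3 stands at 18% of its change in bond order. The two forming bonds have made 26% of their change in bond order on average. On the look of the transition state, the blind forecast that the transition state would be central does not hold: the saddle point is early.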